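Notes to self on `C=[C:5]([N:7]=[C:3]=O)[N:1](C)N>>C=[C:5]=[N:7][C:3](=O)[N:1](C)N`. Start with what is drawn. In the reactant `C=[C:5]([N:7]=[C:3]=O)[N:1](C)N`, C5 is one end of a terminal double bond to a methylene group and carries two nitrogen substituents. One is N7, which belongs to the isocyanate group; its carbon is C3, which also carries the oxygen. The other is N1, which bears a methyl group and an amino group. In the product `C=[C:5]=[N:7][C:3](=O)[N:1](C)N`, N1 with its methyl and amino groups sits on C3, and C5 stands in a cumulated chain between the methylene carbon and N7. So N1-C3 forms and N1-C5 breaks. On the way N7-C3 drops to a single bond and C5-N7 rises to a double bond. The reacting atoms N1, C5, N7 and C3 make a ring of four atoms at the transition state.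

What would one expect from the structures alone? The forecaster reasoned that N1 is a good nucleophile and that C3 is a strong electrophile. It reasoned that attack of N1 on C3 would therefore come ahead of the loss of N1-C5. The forecaster thought that the bond to C5 would become the weak link once N1 was attached to C3. The forecaster pictured a single saddle point with no ring intermediate, and it expected the bond changes to fall into two stages along that path. The forecaster judged that the small ring and the rehybridisation of both carbons should cost energy, while it thought that the strong partners would take some of that cost away. The saddle point was expected to sit roughly midway in geometry between the two ends.

Now along the path. Conventions for everything below: the level is B3LYP-D3(BJ)/def2-SVP in the gas phase and the energies are given in electronic energy, unless something else is named; a barrier is counted from the minimum at the reactant end of the path. Also, the bond orders are of Wiberg's kind, in the IAO basis.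

The thing to look at on the way up is how N1 stands between its two carbons. In the calculation, 25% into the stretch of the path in which the bonds change, the electronic energy at B3LYP-D3(BJ)/def2-SVP in the gas phase stands at 31.2 kcal/mol above the minimum at the reactant end of the path; N1-C3 is 1.76 Å long (bond order 0.48), N1-C5 is 1.51 Å long (0.90).

Where is the top? For the location, the transition state comes at 50% of the stretch of the path in which the bonds change. The climb comes out as a barrier of 49.1 kcal/mol in electronic energy above the minimum at the reactant end of the path at B3LYP-D3(BJ)/def2-SVP in the gas phase. A single-point check on the same geometries yields a barrier of 46.9 kcal/mol in electronic energy above the minimum at the reactant end of the path at ωB97M-V/def2-TZVP//B3LYP-D3(BJ)/def2-SVP in the gas phase. On the height, the blind forecast of 32.0 kcal/mol for the barrier in electronic energy above the minimum at the reactant end of the path at B3LYP-D3(BJ)/def2-SVP in the gas phase lies 17.1 kcal/mol under the calculated value.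

Past the top, look again at the same two bonds of N1 and at the energy that is left. On the product side, 75% into the stretch of the path in which the bonds change, the electronic energy at B3LYP-D3(BJ)/def2-SVP in the gas phase stands at 34.3 kcal/mol above the minimum at the reactant end of the path; N1-C3 is 1.43 Å long (bond order 0.97), N1-C5 is 2.51 Å long (0.02).

How does each bond pace itself? The computed progress says that N1-C3 reaches half of its change at 30% of the stretch of the path in which the bonds change. For the other bond, N1-C5 reaches half of its change at 44% of that stretch. As to the sequence, the blind forecast that N1-C3 would change before N1-C5 along the path has the numbers leaning in its favour: they put N1-C3 ahead, though not by enough on every measure for a firm call.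

The forecast that the path would run in two stages does not hold: along the path the bonds change in one stage.

Regarding the place of the saddle point, the forecast that the transition state would be central does not hold: judged by how far the bond changes have come, the transition state is late.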